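What do the drawn structures show before any energy is asked for? In `N[C:4](O)=[CH2:8]` the carbon C4 carries an amino group and a hydroxyl group and is doubly bonded to the methylene end C8. In `C[CH2:7][CH2:5]N` the carbon C5 carries an amino group and the hydrogen H5, and its neighbour C7 carries a methyl group and the hydrogen H7.

Which bonds must change to reach `C/[CH:7]=[CH:5]\N` and `N[CH:4](O)[CH3:8]`? Two hydrogens pass from one molecule to the other. C4-H5 forms and H5-C5 breaks. C8-H7 forms and H7-C7 breaks. C5-C7 rises to a double bond, and C4-C8 drops to a single bond. At the saddle point the reacting atoms form a ring of six atoms. The saddle point and the minima on both sides were optimised at B3LYP-D3(BJ)/def2-SVP in the gas phase; every other level named below is a single point on those geometries.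

A number without its convention tells a sceptic nothing. The convention comes next: unless something else is named, an energy here is an electronic energy at B3LYP-D3(BJ)/def2-SVP in the gas phase, and a barrier is counted from the separated molecules.

How high is the barrier at the level of the geometries, and what does each of the other two levels give for the same step? The calculation answers that the barrier in electronic energy above the separated molecules in the gas phase, always with the saddle point and the minima on both sides as optimised at B3LYP-D3(BJ)/def2-SVP, comes to 49.2 kcal/mol at B3LYP-D3(BJ)/def2-SVP, 55.4 kcal/mol at B3LYP/def2-SVP and 58.8 kcal/mol at M06-2X/def2-TZVP.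

What is the energy balance between the two sides? The level of the geometries yields a 0.0 kcal/mol reaction energy in electronic energy between the separate, relaxed molecules of the two sides at B3LYP-D3(BJ)/def2-SVP in the gas phase. The second level returns a 0.0 kcal/mol reaction energy in electronic energy between the separate, relaxed molecules of the two sides at B3LYP/def2-SVP//B3LYP-D3(BJ)/def2-SVP in the gas phase. The third level has a -0.2 kcal/mol reaction energy in electronic energy between the separate, relaxed molecules of the two sides at M06-2X/def2-TZVP//B3LYP-D3(BJ)/def2-SVP in the gas phase.

By how much does the barrier differ from that of the geometries' own level? For the second level, in electronic energy in the gas phase, the change from B3LYP-D3(BJ)/def2-SVP to B3LYP/def2-SVP//B3LYP-D3(BJ)/def2-SVP raises the barrier, counted from the separated molecules, by 6.3 kcal/mol. For the third level, in electronic energy in the gas phase, the change from B3LYP-D3(BJ)/def2-SVP to M06-2X/def2-TZVP//B3LYP-D3(BJ)/def2-SVP raises the barrier, counted from the separated molecules, by 9.6 kcal/mol.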